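`CN(C)C(=O)[C@]1(C)C[C@@H:5]2[N:9]=[N:8][C@@:2]1(C)[N:4]=[N:3]2>>CN(C)C(=O)[C@]1(C)C[CH:5]=[N:9][N:8]=[C:2]1C.[N:3]#[N:4]`

`CC1(C)C[C@H:5]2[N:9]=[N:8][C@:2]1(C)[N:4]=[N:3]2>>CC1(C)C[CH:5]=[N:9][N:8]=[C:2]1C.[N:3]#[N:4]`

The two reactions shown share their class: either one, taken from left to right as drawn, is a retro-Diels-Alder loss of dinitrogen from the bridged adduct of an azine and an alkene or allene.

One group separates the two structures: where the dimethylcarbamoyl member has a dimethylcarbamoyl group on a ring carbon, the methyl member has a methyl group. In the dimethylcarbamoyl member that group is attached through its carbonyl carbon, which also bears a nitrogen with two methyl groups.

The left-hand side of each member is one bridged molecule. Its bridgeheads are C2, which carries a methyl group, and C5, which carries a hydrogen. Three bridges join them: N8 and N9, doubly bonded to each other, with N8 on C2 and N9 on C5; N4 and N3, doubly bonded to each other, with N4 on C2 and N3 on C5; and a two-carbon bridge, made of a quaternary carbon on C2 and a methylene carbon on C5.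

The right-hand side holds two molecules. One is dinitrogen. The other contains a six-membered ring. That ring runs from C2 through N8, N9, C5, the methylene carbon and the quaternary carbon back to C2.

C2-N4 breaks and N3-C5 breaks. C2-N8 rises to a double bond, C5-N9 rises to a double bond, N4-N3 rises to a triple bond and N9-N8 drops to a single bond.

The quaternary carbon bears one methyl group in both members, and the changed group is its second substituent. On both sides the changed group stands on this carbon, next to C2, with the methylene carbon between it and C5.

Two reaction energies within 1.0 kcal/mol of each other are too close to call; otherwise the more negative one is named as the lower; a reaction energy is, for both members, the difference between the separate, relaxed molecules of the two sides, left-hand side subtracted from right-hand side; structures are not part of the comparison: reactants and products are those of B3LYP-D3(BJ)/def2-SVP, and so are the harmonic frequencies; the reaction energies compared come from the single level B3LYP-D3(BJ)/def2-SVP, for the gas phase; in the free energies the temperature is 298.15 K and each molecule is an ideal gas at 1 atm; both reactions split one molecule into two; the entropy gained with the new free motion enters only the free energy, with a minus sign.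

Taken in electronic energy, the reaction energy is -37.3 kcal/mol in the dimethylcarbamoyl member's case and -32.6 kcal/mol in the methyl member's: the dimethylcarbamoyl member is lower in reaction energy by 4.7 kcal/mol.

For the reaction energy in free energy the calculation returns -52.2 kcal/mol for the dimethylcarbamoyl member and -47.6 kcal/mol for the methyl member; the two differ by 4.6 kcal/mol, with the dimethylcarbamoyl member the lower.

The difference, the methyl member's reaction energy less the dimethylcarbamoyl member's, is what a formal exchange would cost or give: the methyl member's reaction forwards together with the dimethylcarbamoyl member's backwards.

As the kind of energy changes, the dimethylcarbamoyl member's reaction energy shifts by -14.9 kcal/mol, the methyl member's by -15.0 kcal/mol; the difference reads +4.7 kcal/mol in electronic energy and +4.6 kcal/mol in free energy and so changes by 0.1 kcal/mol.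

From 385 reactions of this class 416 pairs were formed and counted: 0.2 kcal/mol is the median size of a difference's change, 15.3 kcal/mol that of a reaction energy's shift; in eight pairs out of ten the change is 0.4 kcal/mol or less; for the 191 pairs that can be ranked in electronic energy, the ranking in free energy is the same in 174, reversed in none and too close to call in 17; the pairs counted for the class include this pair.

In the case of one more pair from this class, no correction is applied: the difference in electronic energy is taken over in free energy, and eight times out of ten that misses by 0.4 kcal/mol or less; the lower member stays the lower in 174 of 191 pairs that can be ranked; one reaction energy alone shifts by 15.3 kcal/mol in the median, at least double the 0.2 kcal/mol of a difference; what is measured is the change of the kind of energy, not the error of the harmonic treatment.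

This pair: a change of 0.1 kcal/mol in the difference, within the 0.4 kcal/mol that covers eight pairs in ten; the dimethylcarbamoyl member stays the lower member, in electronic energy and in free energy.

How often such an estimate holds was counted on some computed cases of the class; for further cases it may hold less often.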